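`O=[N+]([O-])c1ccc([C@H:6]([CH:2]=[CH2:9])[S:1][C:5]#[N:8])cc1`

C6 carries a para-nitrophenyl ring, one hydrogen, the sulfur S1 and the vinyl carbon C2. S1 is joined to C5, the carbon of the cyano group, whose nitrogen is N8. C9 is the methylene end of the vinyl group. As drawn, the step is `O=[N+]([O-])c1ccc([C@H:6]([CH:2]=[CH2:9])[S:1][C:5]#[N:8])cc1>>O=[N+]([O-])c1ccc(/[CH:6]=[CH:2]\[CH2:9][N:8]=[C:5]=[S:1])cc1`.

As drawn, from left to right, this step is a [3,3]-sigmatropic rearrangement of an allylic cyanate or thiocyanate to an isocyanate or isothiocyanate.

Which bonds change? N8-C9 forms and S1-C6 breaks. C6-C2 rises to a double bond, C2-C9 drops to a single bond, C5-N8 drops from a triple to a double bond, and C5-S1 rises to a double bond. At the transition state the reacting atoms form a ring of six atoms.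

What should the climb depend on? From the structures one would expect the step to be somewhat polar, with sulfur leaving partially negative and the allylic carbons taking some positive charge. The forecaster reasoned that the nitro group should work against that charge at C6 and raise the barrier slightly. It expected the benzylic carbon-sulfur bond to loosen easily all the same, and it thought that the looseness of bonds to sulfur should keep the climb below that of an all-carbon framework.

And how should the step end? The forecaster judged the isothiocyanate connectivity to be more stable than the thiocyanate one. It expected a further gain from conjugation of the new C6-C2 double bond with the ring, a gain the reactant would lack. It reasoned that the aryl and the chain on the same side of that double bond should cost something, and that the step should still run downhill.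

How high is the barrier, then? Unless something else is named, barriers are counted from the reactant at its lowest located minimum and given in electronic energy, in the gas phase, at ωB97M-V/def2-TZVP//B3LYP-D3(BJ)/def2-SVP. The calculation finds a barrier that comes to 25.7 kcal/mol in electronic energy above the reactant at its lowest located minimum at ωB97M-V/def2-TZVP//B3LYP-D3(BJ)/def2-SVP in the gas phase. The blind forecast of 23.0 kcal/mol for the barrier in electronic energy above the reactant at its lowest located minimum at ωB97M-V/def2-TZVP//B3LYP-D3(BJ)/def2-SVP in the gas phase was 2.7 kcal/mol too low.

What happens to that number when the kind of energy changes? The first correction leaves a barrier that comes to 25.7 kcal/mol in electronic energy with zero-point energy above the reactant at its lowest located minimum at ωB97M-V/def2-TZVP//B3LYP-D3(BJ)/def2-SVP in the gas phase. The enthalpy of activation is the enthalpy of the saddle point minus that of the reactant. Here it stands as a barrier that comes to 25.1 kcal/mol in enthalpy above the reactant at its lowest located minimum at ωB97M-V/def2-TZVP//B3LYP-D3(BJ)/def2-SVP in the gas phase. Free energy brings a barrier that comes to 26.9 kcal/mol in free energy (harmonic, 1 atm) above the reactant at its lowest located minimum at ωB97M-V/def2-TZVP//B3LYP-D3(BJ)/def2-SVP in the gas phase. The other standard state has a barrier that comes to 26.9 kcal/mol in free energy (harmonic, 1 M) above the reactant at its lowest located minimum at ωB97M-V/def2-TZVP//B3LYP-D3(BJ)/def2-SVP in the gas phase. Treating the low modes separately yields a barrier that comes to 26.4 kcal/mol in free energy (low modes after Grimme, 1 atm) above the reactant at its lowest located minimum at ωB97M-V/def2-TZVP//B3LYP-D3(BJ)/def2-SVP in the gas phase. With that treatment, the other standard state has a barrier that comes to 26.4 kcal/mol in free energy (low modes after Grimme, 1 M) above the reactant at its lowest located minimum at ωB97M-V/def2-TZVP//B3LYP-D3(BJ)/def2-SVP in the gas phase.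

And when the geometries stay and the level changes? The barrier in electronic energy above the reactant at its lowest located minimum in the gas phase, always with the saddle point and the minima on both sides as optimised at B3LYP-D3(BJ)/def2-SVP, comes to 15.4 kcal/mol at B3LYP-D3(BJ)/def2-SVP, 15.8 kcal/mol at B3LYP/6-31G(d), 24.2 kcal/mol at ωB97X-D/6-311+G(d,p), 23.9 kcal/mol at ωB97X-D/def2-SVP and 25.7 kcal/mol at ωB97M-V/def2-TZVP.

Three comparisons start from the level of the geometries. In the first, going from B3LYP-D3(BJ)/def2-SVP to B3LYP/6-31G(d)//B3LYP-D3(BJ)/def2-SVP, in electronic energy in the gas phase, moves the barrier, counted from the reactant at its lowest located minimum, by 0.4 kcal/mol: the two values count as about the same. In the second, going from B3LYP-D3(BJ)/def2-SVP to ωB97X-D/def2-SVP//B3LYP-D3(BJ)/def2-SVP, in electronic energy in the gas phase, raises the barrier, counted from the reactant at its lowest located minimum, by 8.5 kcal/mol. In the third, going from B3LYP-D3(BJ)/def2-SVP to ωB97X-D/6-311+G(d,p)//B3LYP-D3(BJ)/def2-SVP, in electronic energy in the gas phase, raises the barrier, counted from the reactant at its lowest located minimum, by 8.8 kcal/mol.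

Where does the step lead? It ends with a -6.6 kcal/mol reaction energy in electronic energy between the minima at the two ends of the path at ωB97M-V/def2-TZVP//B3LYP-D3(BJ)/def2-SVP in the gas phase. Its counterpart is a -15.3 kcal/mol reaction energy in electronic energy between the minima at the two ends of the path at B3LYP-D3(BJ)/def2-SVP in the gas phase. The calculation also records a -6.1 kcal/mol reaction energy in electronic energy between the reactant and the product, each at its lowest located minimum at ωB97M-V/def2-TZVP//B3LYP-D3(BJ)/def2-SVP in the gas phase. The blind forecast of -13.0 kcal/mol for the reaction energy in electronic energy between the reactant and the product, each at its lowest located minimum at ωB97M-V/def2-TZVP//B3LYP-D3(BJ)/def2-SVP in the gas phase was 6.9 kcal/mol too low.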